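We begin with the groups in `CC(C)(C)/[CH:5]=[CH:7]/[CH2:9][N:4]=[N+:3]=[N-:8]`: C5 carries a tert-butyl group and one hydrogen, C7 carries one hydrogen, and C9 is a methylene end bonded to N4, the near end of the azide chain N4, N3, N8. The whole step, as we draw it on the board, is `CC(C)(C)/[CH:5]=[CH:7]/[CH2:9][N:4]=[N+:3]=[N-:8]>>CC(C)(C)[C@@H:5]([CH:7]=[CH2:9])[N:8]=[N+:3]=[N-:4]`. The step drawn here, read from left to right, is a [3,3]-sigmatropic shift of an allylic azide (Winstein rearrangement).

Let us read across the arrow. N8-C5 forms and N4-C9 breaks. C9-C7 rises to a double bond, and C7-C5 drops to a single bond. The new bond therefore lands on the carbon that carries the tert-butyl group, while the old one leaves the methylene end. The azide chain is drawn with two double bonds on both sides of the arrow, but its formal minus charge sits on N8 on the left and on N4 on the right.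

That leaves us with several open questions. How long are the two reacting bonds at the saddle point? Which of them has come further? Where between the two ends does the saddle point lie? And how high is it?

Take the lengths to begin with. The optimised transition state has N8-C5 at 2.14 Å and N4-C9 at 2.13 Å at the transition state. For scale, the two ends of the path have N4-C9 measuring 1.49 Å at the reactant end of the path and N8-C5 measuring 1.49 Å at the product end of the path.

Lengths alone give us no progress, so we also need a yardstick from the electrons, and here bond orders are Wiberg bond orders in the IAO basis and charges are IAO charges, at B3LYP-D3(BJ)/def2-SVP. N8-C5 has made 36% of its change in bond order at the transition state, and N4-C9 has made 64% of its change in bond order. N4-C9 is further along than N8-C5 at the transition state. The two forming and breaking bonds have made 50% of their change in bond order on average at the transition state, and the saddle point is central. The path runs in one stage.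

What about the bonds that are not made or broken outright? The carbon chain shows C9-C7 with a bond order of 1.50 at the transition state and C7-C5 with a bond order of 1.43. The azide chain shows N3-N8 with a bond order of 1.89 and N4-N3 with a bond order of 1.91.

Do the charges shift on the two atoms of the new bond? On the nitrogen end, we find a charge of -0.20 e on N8 at the reactant end of the path and a charge of -0.32 e on N8 at the transition state. On the carbon end, we find a charge of -0.12 e on C5 at the reactant end of the path and a charge of -0.02 e on C5 at the transition state.

Now we can turn to the energy of this saddle point. Throughout, the level is ωB97M-V/def2-TZVP//B3LYP-D3(BJ)/def2-SVP in the gas phase and the energies are given in electronic energy, unless something else is named; a barrier is counted from the minimum at the reactant end of the path. The calculation gives a barrier in electronic energy above the minimum at the reactant end of the path at ωB97M-V/def2-TZVP//B3LYP-D3(BJ)/def2-SVP in the gas phase that comes to 26.3 kcal/mol.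

And where does the step end? Across the whole step we have a reaction energy of -0.3 kcal/mol in electronic energy between the minima at the two ends of the path at ωB97M-V/def2-TZVP//B3LYP-D3(BJ)/def2-SVP in the gas phase.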